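We start from the drawing alone: `c1ccc([C:1]2=[CH:9]CC[CH:5]=[CH:8]2)cc1.N#C[C:4]#[CH:3]>>N#C[C:4]1=[CH:3][C@@H:5]2CC[C@H:9]1[C:1](c1ccccc1)=[CH:8]2`.

The forecaster reasoned that the six-membered ring should keep its two double bonds in the arrangement that the new ring needs. It reasoned that no conformational price should be paid for that. As drawn, from left to right, this step is a Diels-Alder reaction with an alkyne as the dienophile. Partner A is `[CH:5]1=[CH:8][C:1](c2ccccc2)=[CH:9]CC1`, which bears C1, C5, C8 and C9, and partner B is `[CH:3]#[C:4]C#N`, which bears C3 and C4.

Let us read the drawing slowly. In partner A, C1 and C9 share one double bond, C5 and C8 share the other, and a single bond joins C1 to C8. The phenyl group stands on C1. In partner B, C3 carries a hydrogen and C4 carries the cyano group. Two bonds form, C5-C3 and C9-C4. In the drawn product C8-C1 rises to a double bond, while C5-C8 and C1-C9 each drop to a single bond and C3-C4 drops from a triple to a double bond.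

How high should the climb be? The forecaster reasoned that the phenyl group should raise the filled orbital of the ring and that the cyano group should lower the empty orbital of the alkyne. It argued that this pairing should help, but it expected the alkyne to resist bending its substituents out of line. It also expected the ring to have limited reactivity of its own. From these opposing thoughts it inferred a figure for the barrier above the separated molecules.

What about the bonds on the board? The forecaster reasoned that C3, the alkyne end away from the cyano group, should be the carbon most eager to bond. It argued that C4 should trail because the cyano group could stabilize developing charge or radical character. It reasoned that C9 should tolerate a longer contact because it could delocalize partial charge toward the neighbouring phenyl-bearing C1, but this premise is mistaken: C1 would be the middle carbon of an allyl unit, so C9 would share its charge with C8 instead. It concluded that C5-C3 should be the shorter contact at the transition state and that C9-C4 should be the longer one, and it wrote down a length for each.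

Where on the path should the saddle point stand? The forecaster reasoned that the step should release much energy, with two strong single bonds gained at the cost of pi bonds. It expected the transition state to look like the reactants and to stand early.

Now we turn to the calculation. Along the path the bonds change in one stage. At the transition state the reacting atoms form a ring of six atoms. The optimised saddle point has C5-C3 measuring 2.15 Å at the transition state. The forecast of 2.15 Å for C5-C3 was exactly right, which counts as a hit. On the other side of the new ring we find C9-C4 measuring 2.47 Å. For the contact at the cyano-bearing carbon, the forecast of 2.40 Å for C9-C4 was 0.07 Å too short, which counts as a hit. For scale, we also write down C5-C3 measuring 1.51 Å at the product end of the path and C9-C4 measuring 1.53 Å.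

Lengths are one ruler at the saddle point, and bond orders are another. By bond order is meant the Wiberg bond order in the IAO basis, by charge the IAO charge, at B3LYP-D3(BJ)/def2-SVP. The new contacts carry a bond order of 0.36 for C5-C3 at the transition state and a bond order of 0.20 for C9-C4. Around the ring of partner A we read a bond order of 1.27 for C8-C1, a bond order of 1.49 for C5-C8 and a bond order of 1.52 for C1-C9. The alkyne carbons show a bond order of 2.37 for C3-C4. How far have the new bonds come? C5-C3 has made 35% of its change in bond order, and C9-C4 has made 20% of its change in bond order. On average the two forming bonds stand at 28% of their change in bond order. On the look of the saddle point, the blind forecast that the transition state would be early holds: the saddle point is early.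

Energies go on the board next. What follows is electronic energy at ωB97M-V/def2-TZVP on geometries from B3LYP-D3(BJ)/def2-SVP in the gas phase, with each barrier counted from the separated molecules, wherever nothing else is named. The whole step comes to a reaction energy of -57.6 kcal/mol at ωB97M-V/def2-TZVP//B3LYP-D3(BJ)/def2-SVP in the gas phase, in electronic energy, between the separate, relaxed molecules of the two sides. Partner A brings the HOMO of partner A at -5.7 eV at B3LYP-D3(BJ)/def2-SVP and the LUMO of partner A at -1.2 eV at B3LYP-D3(BJ)/def2-SVP. Partner B brings the HOMO of partner B at -8.6 eV at B3LYP-D3(BJ)/def2-SVP and the LUMO of partner B at -1.7 eV at B3LYP-D3(BJ)/def2-SVP. Setting the two pairs against each other, we see that the gap from the HOMO of partner B to the LUMO of partner A at B3LYP-D3(BJ)/def2-SVP, 7.5 eV, is larger than the gap from the HOMO of partner A to the LUMO of partner B at B3LYP-D3(BJ)/def2-SVP, 4.0 eV. At the saddle point, partner A has given up 0.19 e of charge at the transition state, and partner B has taken up 0.19 e of charge at the transition state.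

What does it cost to bend the partners, and what comes back from their contact? The 16.6 kcal/mol of electronic energy to distort partner A, the 10.9 kcal/mol of electronic energy to distort partner B and the electronic interaction energy of -16.1 kcal/mol between them add up to the barrier of 11.4 kcal/mol in electronic energy above the separated molecules at B3LYP-D3(BJ)/def2-SVP in the gas phase. The final energy for our board is a barrier of 18.0 kcal/mol at ωB97M-V/def2-TZVP//B3LYP-D3(BJ)/def2-SVP in the gas phase, in electronic energy, above the separated molecules. The blind forecast of 18.0 kcal/mol for the barrier in electronic energy above the separated molecules at ωB97M-V/def2-TZVP//B3LYP-D3(BJ)/def2-SVP in the gas phase was exactly right, which counts as a hit.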